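What happens, bond by bond, when this ketene meets this carbonyl compound, and how high is the way across?

Let us start from the drawing, which is all you need to begin: `CC(C)[CH:6]=[C:4]=O.Fc1cc(F)cc([CH:5]=[O:1])c1>>CC(C)[C@H:6]1[C:4](=O)[O:1][C@H:5]1c1cc(F)cc(F)c1`. On the left stand two molecules. In the ketene, C6 carries an isopropyl group and one hydrogen, and it is doubly bonded to C4, which is doubly bonded to its own oxygen as well. In the other molecule, C5 carries one hydrogen and an aromatic ring with fluorine atoms in its two meta positions, and it is doubly bonded to O1.

Now compare the right-hand side. There C6 is joined to C5, and C4 is joined to O1. Those are the two bonds that form. C6-C4 drops to a single bond, and C5-O1 drops to a single bond. C4 keeps its own oxygen as a carbonyl group, the isopropyl group stays on C6, and the aromatic ring stays on C5. The product as drawn holds a four-membered ring of three carbons and one oxygen.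

The step drawn here, read from left to right, is a [2+2] cycloaddition of a ketene with a carbonyl compound to a beta-lactone.

That much comes from the structures alone. The rest is for the calculation to tell you. How many stages does the path have? Where along it does the transition state lie? How high is it? And how far apart are the atoms of the two new bonds at points along the way?

Take the shape of the path. The path has a single stage.

Two conventions come next, so that every figure has its meaning. What follows is electronic energy at B3LYP-D3(BJ)/def2-SVP in the gas phase wherever nothing else is named, with each barrier counted from the complex of the two partners. The bond orders are of Wiberg's kind, in the IAO basis.

Now keep your eye on the two atom pairs that the new bonds join, C6 with C5 and C4 with O1, and on their distances and bond orders. At 2% of the stretch of the path in which the bonds change the electronic energy at B3LYP-D3(BJ)/def2-SVP in the gas phase is 13.4 kcal/mol above the complex of the two partners, with C6-C5 at 2.62 Å (bond order 0.05), C4-O1 at 2.24 Å (0.07).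

Turn next to the top of the climb and ask where it stands on the path. The transition state comes at 28% of the stretch of the path in which the bonds change. Judged by how far the bond changes have come, the transition state is early.

And its height? The climb comes out as a barrier of 24.6 kcal/mol in electronic energy above the complex of the two partners at B3LYP-D3(BJ)/def2-SVP in the gas phase. Beside it stands a barrier of 28.0 kcal/mol in electronic energy above the complex of the two partners at ωB97M-V/def2-TZVP//B3LYP-D3(BJ)/def2-SVP in the gas phase.

Keep following the same two atom pairs, C6 with C5 and C4 with O1, past the top and on toward the right-hand side of the drawing. At 99% of the stretch of the path in which the bonds change the electronic energy at B3LYP-D3(BJ)/def2-SVP in the gas phase is 6.5 kcal/mol below the complex of the two partners, with C6-C5 at 1.63 Å (bond order 0.91), C4-O1 at 1.39 Å (0.98). At 99% of that stretch the path is not yet at its end: the energy there lies 18.9 kcal/mol above the minimum at the product end of the path. The whole path carries a -25.4 kcal/mol reaction energy in electronic energy between the minima at the two ends of the path at B3LYP-D3(BJ)/def2-SVP in the gas phase.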